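How high is the barrier for `Nc1nc(N)c([c:8](n1)[Cl:5])Cc1cc(OC)c(c(OC)c1)OC.C1[NH:7]CCC1>>O(c1c(OC)c(cc(c1)Cc1c(N)nc(n[c:8]1[NH+:7]1CCCC1)N)OC)C.[Cl-:5]`, and how do the two changing bonds look at the transition state?

On seeing these structures the forecaster reasoned that no base would take the proton from N7 and that charge would have to separate. The step is an attack of a neutral amine on a chlorine-bearing heteroaryl carbon.

Let us go slowly and look at the drawing together. The pyrrolidine is a five-membered ring with one nitrogen. That nitrogen is N7, and it carries one hydrogen. The substrate has a six-membered ring with two ring nitrogens and two amino groups. One carbon of that ring, C8, bears chlorine, Cl5. The neighbouring ring carbon carries a benzyl group with three methoxy groups. The drawing also tells us what must change: C8-N7 forms and C8-Cl5 breaks. In the product N7 keeps its hydrogen and bears a positive charge, and chloride is an anion.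

Now back to the reasoning from the structures. The forecaster argued that in the gas phase only the ion pair itself could stabilise the separated charge. It also reasoned that the two amino groups would make the ring considerably less electrophilic. The forecaster concluded that both costs should weigh heavily on the barrier. For the bonds, the forecaster pictured a late transition state, so C8-N7 should be substantially formed. It also expected C8-Cl5 to be clearly stretched, since chloride would have to carry much of the negative charge.

Now let us see what the calculation says. Behind both geometries and energies stands OrbMol v2, which is a neural network potential. The measure is gas-phase electronic energy, from the complex of both partners.

How high is the climb, then? The computed answer is a barrier of 20.6 kcal/mol. The blind guess of 38.0 kcal/mol for the barrier lies 17.4 kcal/mol over the calculated value. For the step as a whole, the calculation yields a -16.5 kcal/mol reaction energy, from the first minimum to the last, where the products lie together as an ion pair. The barrier is counted from a single conformer and arrangement of the partners, and a lower one is not ruled out.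

Next come the two bonds. The charges and the Wiberg bond orders are from GFN2-xTB. Take the forming bond. The calculation shows a C8-N7 bond order of 0.50 at the saddle point. In length, the new bond shows C8-N7 of length 1.46 Å at the product end of the path and C8-N7 at 1.79 Å at the transition state. The guess of 1.70 Å for C8-N7 is 0.09 Å shorter than the calculated value.

What of the bond to chlorine? Here we have a C8-Cl5 bond order of 0.76. For its length, the optimised structures give C8-Cl5 of length 1.74 Å at the path's start and C8-Cl5 at 1.91 Å in the transition state. The guess of 2.30 Å for C8-Cl5 is 0.39 Å longer than the calculated value. The potential imitates ωB97M-V with def2-TZVPD. To match DFT on like steps, the energy of the saddle point was lowered by three tenths of a kcal/mol.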